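`C[S-:5]`

In both reactions the substrate is `c1(cc(c[c:4](n1)[Cl:9])Oc1c(C)cc(cc1C)C#N)Nc1ccc(C#N)cc1`. C4 is the ring carbon next to the ring nitrogen, it bears Cl9, and in both reactions C4-S5 forms and C4-Cl9 breaks. Only the partner differs: the methanethiolate `C[S-:5]` in one reaction, the thiophenolate `c1cc(ccc1)[S-:5]` in the other. Each brings a negatively charged sulfur, S5, to C4. The change lies on the far side of S5, which carries a methyl group in the methanethiolate and a phenyl ring in the thiophenolate. No atom of the substrate differs between the two. Each step is an attack of an anionic nucleophile at an aromatic carbon that carries a halogen.

What has to be known? Does a group on S5 alter the barrier at all, and by how much? Does it alter where S5 and Cl9 stand relative to C4 in the transition state? Does it alter the energy of the whole step?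

Each energy needs its terms stated: gas-phase electronic energy is meant, measured from the complex of both partners, if nothing else is said. Behind energies and coordinates stands the neural network potential OrbMol v2.

For the barrier, the calculation answers plainly: going from the methanethiolate member to the thiophenolate member raises the barrier by 5.9 kcal/mol, from 9.4 kcal/mol to 15.3 kcal/mol. A single gap says nothing about the structures, and a sceptic wants to see both of them. The path was traced from a single starting conformer.

The group that was changed sits on S5, and the bond S5 makes is the one to ask about next. How far is S5 from C4 at each transition state? In the optimised structures, C4-S5 at the transition state of the thiophenolate member, 2.22 Å, is shorter than that bond at the transition state of the methanethiolate member, 2.45 Å.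

That leaves the bond on the substrate's side. How far is Cl9 from C4 in the same two structures? The calculation has it that C4-Cl9 at the transition state of the thiophenolate member, 1.82 Å, is longer than that bond at the transition state of the methanethiolate member, 1.78 Å.

Distances at a saddle point leave open what the reaction as a whole delivers. What separates reactants and products for each partner? Computed for both, the reaction energy between the two end minima, with the products still together as one complex for the thiophenolate member, -13.7 kcal/mol, is higher than that for the methanethiolate member, -29.8 kcal/mol. The potential approximates ωB97M-V with def2-TZVPD. To match DFT on steps of this kind, the energy of the saddle point was lowered by three tenths of a kcal/mol.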